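Let us read this one straight off the structures: `CN[N:4]([C:5](=O)O)[CH:9]=[CH2:8]>>CN/[N:4]=[CH:9]/[CH2:8][C:5](=O)O`. Which groups sit on the reacting atoms? On N4 you find three: a methylamino group, a carboxylic acid group joined through its carbon C5, and a vinyl group joined through C9. What is called its class here: steps of two public data sets, computed anew, whose bonds form, break and change in order between the same elements and in the same pattern as this one's.

What is the reactant, then? `[CH2:8]=[CH:9][N:4](NC)[C:5](=O)O` is a hydrazine and a carbamic acid in one molecule. C5 carries a carbonyl oxygen and a hydroxyl group, and its third bond goes to N4. C9 carries one hydrogen and is double-bonded to C8, the methylene end of the vinyl group. The second nitrogen bears a hydrogen and a methyl group, and its bonds stay as drawn.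

Which bonds have to change? You need to take C5 off N4 and put it on C8, the far end of the vinyl group. C5-N4 breaks. C8-C5 forms. C9-N4 rises to a double bond, and C8-C9 drops to a single bond. That makes one bond formed, one broken and two changed in order. At the saddle point, the reacting atoms N4, C5, C8 and C9 form a ring of four atoms.

Does any hydrogen change its place? None does, as drawn: C9 keeps its one hydrogen, C8 its two, and the hydroxyl group stays on C5.

What is new in the product? `CN/[N:4]=[CH:9]/[CH2:8][C:5](=O)O` is a hydrazone: N4 now bears C9 through a double bond, and C8 now bears the carboxylic acid group.

Geometries from B3LYP-D3(BJ)/def2-SVP; on them electronic energies in the gas phase, barriers from the minimum at the reactant end of the path. The barrier of this step: 52.7 kcal/mol at B3LYP/def2-SVP; 53.0 kcal/mol at B3LYP-D3(BJ)/def2-SVP; the move, +0.3 kcal/mol. Eight of ten of the 196 steps of its class computed alike show a move between -1.3 kcal/mol and +0.7 kcal/mol, with a median of -0.1 kcal/mol: this step lies inside that span. A small median move, -0.1 kcal/mol: what counts on a next step of this class computed alike is the allowance, 1.2 kcal/mol around the barrier at B3LYP/def2-SVP with the median added: it held in eight of ten or more of these steps. This step's own sum, 52.6 kcal/mol, misses its barrier at B3LYP-D3(BJ)/def2-SVP by 0.4 kcal/mol: within the allowance; with nothing added the two barriers lie 0.3 kcal/mol apart; this step is one of the 196 steps counted.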